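`O=[C:8]=[CH:9]F.N#Cc1cccc([CH:1]=[O:2])c1`

What does exchanging fluorine for chlorine on C9 do to the barrier and to the transition state of this cycloaddition of a ketene with an aldehyde?

The structures as drawn come first. The fluoro member is `O=[C:8]=[CH:9]F.N#Cc1cccc([CH:1]=[O:2])c1>>N#Cc1cccc([C@@H:1]2[C@@H:9](F)[C:8](=O)[O:2]2)c1`, and the chloro member differs from it in the halogen alone. The ketene carbon C9 bears one hydrogen and the halogen, and its neighbour C8 carries the ketene oxygen. The aldehyde carbon C1 bears one hydrogen and a benzene ring with a cyano group in the meta position, and O2 is the carbonyl oxygen. The group that varies sits directly on C9, an atom that gains a bond: C9-C1 forms. C8-O2 forms at the neighbouring atom, while C9-C8 and C1-O2 each drop to a single bond. The product holds a four-membered lactone ring that carries the halogen.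

From these structures the forecaster reasoned that negative charge would build up on C9 as the new bonds form. It reasoned that fluorine would push back with its lone pairs and destabilize that charge. It also expected fluorine to stabilize the ketene reactant by conjugation, which would raise the barrier, but that premise is mistaken: fluorine is known to destabilize a ketene. Chlorine should stabilize adjacent negative charge better and should withdraw less from the ketene. The forecaster concluded that the chloro member would have the lower barrier, by a moderate margin.

The level is ωB97M-V/def2-TZVP//B3LYP-D3(BJ)/def2-SVP in the gas phase and the energies are given in electronic energy, unless something else is named; a barrier is counted from the separated molecules. The blind forecast that the chloro member would have the lower barrier does not hold: the barrier in electronic energy above the separated molecules at ωB97M-V/def2-TZVP//B3LYP-D3(BJ)/def2-SVP in the gas phase for the fluoro member, 11.7 kcal/mol, is lower than that for the chloro member, 16.9 kcal/mol. As for the margin, the blind forecast of 3.0 kcal/mol for the gap by which the chloro member would lie below the other, both barriers taken in electronic energy above the separated molecules at ωB97M-V/def2-TZVP//B3LYP-D3(BJ)/def2-SVP in the gas phase, came out 8.2 kcal/mol too large. Between the two members, the barrier in electronic energy above the separated molecules at ωB97M-V/def2-TZVP//B3LYP-D3(BJ)/def2-SVP in the gas phase of the chloro member lies 5.2 kcal/mol above that of the fluoro member. For comparison, the barrier in electronic energy above the separated molecules at B3LYP-D3(BJ)/def2-SVP in the gas phase for the fluoro member, 6.3 kcal/mol, is lower than that for the chloro member, 10.4 kcal/mol. At the product end of the step, the reaction energy in electronic energy between the separate, relaxed molecules of the two sides at ωB97M-V/def2-TZVP//B3LYP-D3(BJ)/def2-SVP in the gas phase for the fluoro member, -41.6 kcal/mol, is lower than that for the chloro member, -34.7 kcal/mol.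

Now the transition states, one bond at a time. The bond orders are of Wiberg's kind, in the IAO basis, at B3LYP-D3(BJ)/def2-SVP. The halogen stands on C9. The bond to ask about at that atom is C9-C1. The two members are about the same in the C9-C1 distance and the share of its change in bond order that C9-C1 has made, all at the transition state.

The other new bond is C8-O2, at the neighbour of the atom that bears the halogen. In the optimised structures, C8-O2 at the transition state of the fluoro member, 1.76 Å, is longer than that bond at the transition state of the chloro member, 1.66 Å. The bond order speaks to the same bond: the share of its change in bond order that C8-O2 has made at the transition state of the chloro member, 51%, is larger than that at the transition state of the fluoro member, 40%. Within the chloro member, C8-O2 is further along than C9-C1 at the transition state of the chloro member. Along the path, the transition state is early in both members.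

Does the C8-O2 distance at the transition state go along with the barrier in this pair?

In this pair the lower barrier in electronic energy above the separated molecules at ωB97M-V/def2-TZVP//B3LYP-D3(BJ)/def2-SVP in the gas phase goes with the longer C8-O2 distance at the transition state.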